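I start with what is drawn. The molecule is `C[Si](C)(C)[C:7]([CH2:9][C@H:6](F)[CH:3]=[CH2:8])=[CH2:1]`. C7 carries the trimethylsilyl group and is doubly bonded to the methylene end C1. C7 is also joined to C9, a methylene carbon. C9 leads to C6, and C6 carries the fluorine. C6 is the stereocentre, and next to it stands the vinyl group, C3 doubly bonded to C8. The same molecule with the opposite configuration at C6 is `C[Si](C)(C)[C:7]([CH2:9][C@@H:6](F)[CH:3]=[CH2:8])=[CH2:1]`. I take both as starting structures. They are mirror images, and either enantiomer can take any of the paths that follow.

Now I ask which bonds change. The reaction as drawn is `C[Si](C)(C)[C:7]([CH2:9][C@H:6](F)[CH:3]=[CH2:8])=[CH2:1]>>C[Si](C)(C)[C:7](=[CH2:9])[CH2:1][CH2:8]/[CH:3]=[CH:6]\F`. C8-C1 forms. C6-C9 breaks. C3-C6 rises to a double bond. C9-C7 rises to a double bond. C8-C3 drops to a single bond. C7-C1 drops to a single bond. I trace the loop: C1, C7, C9, C6, C3, C8, and back to C1. That makes a ring of six reacting atoms at the transition state. The fluorine stays on C6, and C6 ends up doubly bonded to C3. Two alkenes can come of it. The Z-alkene is `C=C(CC/C=C\F)[Si](C)(C)C`. The E-alkene is `C=C(CC/C=C/F)[Si](C)(C)C`.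

The bonds are the same on every path. The paths differ by name. Each ring at the saddle point is a chair or a boat, with its six atoms lying roughly as in that form of cyclohexane. Each path ends in the Z-alkene or the E-alkene. That gives four paths: chair Z-alkene, chair E-alkene, boat Z-alkene and boat E-alkene.

What would one expect from the structures alone? The forecaster reasoned that a chair would keep the two allyl halves staggered. It expected that a boat would force eclipsing. The forecaster expected that both chair paths would have barriers below both boat paths. In the chair pair, it pictured the fluorine as pseudoequatorial on the way to the E-alkene and pseudoaxial on the way to the Z-alkene. It reasoned that the pseudoaxial fluorine would suffer repulsion from the other half of the ring. The forecaster expected that the chair E-alkene path would have the smallest barrier, with the chair Z-alkene path next. In the boat pair, it mistakenly thought that the relation between the fluorine's position and the alkene formed would invert, though in a boat too the outward, pseudoequatorial fluorine leads to the E-alkene. On that mistaken premise, it pictured the fluorine pointing outward on the way to the Z-alkene and inward on the way to the E-alkene, near C1 and C7. The forecaster expected that the boat E-alkene path would have the largest barrier of all four.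

Energies next: unless the sentence names something else, read every energy as electronic energy at ωB97M-V/def2-TZVP on geometries from B3LYP-D3(BJ)/def2-SVP in the gas phase and every barrier as measured from the reactant at its lowest located minimum. The blind forecast that the barriers would rise in the order the chair E-alkene path, the chair Z-alkene path, the boat Z-alkene path and the boat E-alkene path does not hold: in rising order of the barrier in electronic energy above the reactant at its lowest located minimum at ωB97M-V/def2-TZVP//B3LYP-D3(BJ)/def2-SVP in the gas phase: the chair Z-alkene path, 37.1 kcal/mol; the chair E-alkene path, 39.2 kcal/mol; the boat Z-alkene path, 48.2 kcal/mol, and the boat E-alkene path, 48.8 kcal/mol, about the same.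

I set the two chair paths beside each other. The barrier in electronic energy above the reactant at its lowest located minimum at ωB97M-V/def2-TZVP//B3LYP-D3(BJ)/def2-SVP in the gas phase of the chair E-alkene path lies 2.1 kcal/mol above that of the chair Z-alkene path. The chair Z-alkene path is favoured over the chair E-alkene path, of the paths computed. Then I set each boat beside the chair Z-alkene path. The barrier in electronic energy above the reactant at its lowest located minimum at ωB97M-V/def2-TZVP//B3LYP-D3(BJ)/def2-SVP in the gas phase of the boat Z-alkene path lies 11.1 kcal/mol above that of the chair Z-alkene path. The barrier in electronic energy above the reactant at its lowest located minimum at ωB97M-V/def2-TZVP//B3LYP-D3(BJ)/def2-SVP in the gas phase of the boat E-alkene path lies 11.7 kcal/mol above that of the chair Z-alkene path.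

I check the two ends of the reaction too. In rising order of the reaction energy in electronic energy between the reactant and the product, each at its lowest located minimum at ωB97M-V/def2-TZVP//B3LYP-D3(BJ)/def2-SVP in the gas phase: the boat Z-alkene path, 1.2 kcal/mol, and the chair Z-alkene path, 1.3 kcal/mol, and the boat E-alkene path, 1.8 kcal/mol, and the chair E-alkene path, 1.8 kcal/mol, about the same. I also want the chair barriers from the level that gave the geometries. The chair Z-alkene path has a barrier of 32.2 kcal/mol in electronic energy above the reactant at its lowest located minimum at B3LYP-D3(BJ)/def2-SVP in the gas phase on the chair Z-alkene path. The chair E-alkene path has a barrier of 34.7 kcal/mol in electronic energy above the reactant at its lowest located minimum at B3LYP-D3(BJ)/def2-SVP in the gas phase on the chair E-alkene path.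

Now I walk up to each saddle point in turn. I need bond orders for that. Bond orders are Wiberg bond orders in the IAO basis, at B3LYP-D3(BJ)/def2-SVP. I begin with the boat Z-alkene path and its two changing bonds. C8-C1 at the transition state of the boat Z-alkene path, 2.25 Å, is longer than C6-C9, 2.19 Å. On average the two forming and breaking bonds stand at 49% of their change in bond order at the transition state of the boat Z-alkene path. The chair E-alkene path comes next. C8-C1 at the transition state of the chair E-alkene path, 2.06 Å, and C6-C9, 2.04 Å, are about the same. On average the two forming and breaking bonds stand at 50% of their change in bond order at the transition state of the chair E-alkene path. Then I take the chair Z-alkene path. C8-C1 at the transition state of the chair Z-alkene path, 2.03 Å, and C6-C9, 2.01 Å, are about the same. On average the two forming and breaking bonds stand at 51% of their change in bond order at the transition state of the chair Z-alkene path. I finish on the boat E-alkene path. C8-C1 at the transition state of the boat E-alkene path, 2.22 Å, and C6-C9, 2.20 Å, are about the same. On average the two forming and breaking bonds stand at 51% of their change in bond order at the transition state of the boat E-alkene path.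

Now I look at all four at once. The transition state is central in all four paths. I turn to the synchronicity at each transition state. In rising order of the synchronicity at the transition state: the boat Z-alkene path, 0.78, and the boat E-alkene path, 0.80, about the same; the chair Z-alkene path, 0.97, and the chair E-alkene path, 0.99, about the same. Does the C8-C1 distance at the transition state go along with the barrier here? Among the four paths, in every pair that differs in both, the lower barrier in electronic energy above the reactant at its lowest located minimum at ωB97M-V/def2-TZVP//B3LYP-D3(BJ)/def2-SVP in the gas phase goes with the shorter C8-C1 distance at the transition state; in one further pair the barrier differs though that distance does not.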